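Which bonds have to be made in `C[N:6]=[N+:7]=[N-:9].CN(C)C(=O)[C:3]#[N:8]>>CN(C)C(=O)[c:3]1[n:6](C)[n:7][n:9][n:8]1`? N6-C3 and N9-N8 form, and the drawing shows no bond breaking. C3-N8 is drawn as a triple bond and N7-N9 as a double bond in the reactants, and each of these pairs of atoms is still bonded in the product. C3 carries the dimethylamide group, and N6 carries the methyl group. The product holds a five-membered ring of one carbon and four nitrogens.

As drawn, from left to right, this step is a 1,3-dipolar cycloaddition of an organic azide to a cyano group.

How high is the barrier on the way there? As it stands, that question is incomplete. Which energy is meant, counted from which zero, and on which geometries? A careful reader wants those answers before accepting any figure. To begin with, unless something else is named, an energy here is an electronic energy at ωB97M-V/def2-TZVP on geometries from B3LYP-D3(BJ)/def2-SVP in the gas phase and a barrier is counted from the separated molecules. Under that convention, the calculation assigns the saddle point a barrier of 20.4 kcal/mol at ωB97M-V/def2-TZVP//B3LYP-D3(BJ)/def2-SVP in the gas phase, in electronic energy, above the separated molecules.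

Is that the only figure worth keeping? Bare electronic energy treats the nuclei as standing still, so the vibrations still have to be brought in. Zero-point energy is the vibrational energy that a molecule keeps even in its lowest state. Once it is included, the same saddle point has a barrier of 21.5 kcal/mol at ωB97M-V/def2-TZVP//B3LYP-D3(BJ)/def2-SVP in the gas phase, in electronic energy with zero-point energy, above the separated molecules.

What does enthalpy say? The calculation returns a barrier of 20.9 kcal/mol at ωB97M-V/def2-TZVP//B3LYP-D3(BJ)/def2-SVP in the gas phase, in enthalpy, above the separated molecules. And set directly beside the electronic energy? Here the barrier, counted from the separated molecules, moves by 0.5 kcal/mol when enthalpy takes the place of electronic energy at B3LYP-D3(BJ)/def2-SVP in the gas phase: the two values count as about the same.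

What is the next term, and in which version does it come? The harmonic version opens the account with a barrier of 33.1 kcal/mol at ωB97M-V/def2-TZVP//B3LYP-D3(BJ)/def2-SVP in the gas phase, in free energy (harmonic, 1 atm), above the separated molecules. Beside the electronic value, the barrier, counted from the separated molecules, rises by 12.7 kcal/mol when free energy (harmonic, 1 atm) takes the place of electronic energy at B3LYP-D3(BJ)/def2-SVP in the gas phase.

Does the treatment of the low modes count for anything? A second treatment of those modes brings a barrier of 34.2 kcal/mol at ωB97M-V/def2-TZVP//B3LYP-D3(BJ)/def2-SVP in the gas phase, in free energy (low modes after Grimme, 1 atm), above the separated molecules. In the same comparison, the barrier, counted from the separated molecules, rises by 13.8 kcal/mol when free energy (low modes after Grimme, 1 atm) takes the place of electronic energy at B3LYP-D3(BJ)/def2-SVP in the gas phase.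

What remains to be asked about the standard state? The harmonic route, on the molar standard state, has a barrier of 31.2 kcal/mol at ωB97M-V/def2-TZVP//B3LYP-D3(BJ)/def2-SVP in the gas phase, in free energy (harmonic, 1 M), above the separated molecules. The route with the low modes treated separately has a barrier of 32.3 kcal/mol at ωB97M-V/def2-TZVP//B3LYP-D3(BJ)/def2-SVP in the gas phase, in free energy (low modes after Grimme, 1 M), above the separated molecules. Against the electronic value, the barrier, counted from the separated molecules, rises by 11.9 kcal/mol when free energy (low modes after Grimme, 1 M) takes the place of electronic energy at B3LYP-D3(BJ)/def2-SVP in the gas phase.

Every one of these figures belongs to one and the same saddle point. Where, then, does the step lead?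

The step has a reaction energy of -30.8 kcal/mol at B3LYP-D3(BJ)/def2-SVP in the gas phase, in electronic energy, between the minima at the two ends of the path.

It also has a reaction energy of -32.6 kcal/mol at ωB97M-V/def2-TZVP//B3LYP-D3(BJ)/def2-SVP in the gas phase, in electronic energy, between the minima at the two ends of the path.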